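Two computed reactions are taken up in this case, the first reaction `[H]/[O+]=[C:7](/C)[NH:10]/[CH:6]=C(/[O-])O.[CH4:9]>>C[C:7](O)([NH:10][CH2:6]C(=O)O)[CH3:9]` and the second reaction `[H]/[N:8]=[CH:12]\O.C[C:11](=O)[OH:13]>>C[C:11](=O)[NH:8][CH:12](O)[OH:13]`. Which stands the higher, the barrier for adding methane to a protonated amide or the barrier for adding acetic acid to formimidic acid, in electronic energy and in free energy, and by how much does the gap between them change from the one to the other?

The first reaction starts from a chain of atoms with a formal charge at each end, and from methane. One end of the chain is a protonated carbonyl group: C7 carries a methyl group, the nitrogen N10 and, through a double bond, an oxygen that bears a hydrogen and a positive formal charge. N10 bears one hydrogen and is bonded to C6. C6 carries one hydrogen and stands in a carbon-carbon double bond to the terminal carbon of the chain, and that terminal carbon bears a hydroxy group and an oxygen with a negative formal charge. The two charges cancel, and the species is neutral overall. Methane brings the carbon C9 and four hydrogens, one of which is named H9.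

C9-H9 breaks. C7-C9 forms, and C6-H9 forms. The methyl fragment of methane thus goes to C7 and its hydrogen H9 goes to C6. These two receiving atoms are not neighbours: both are bonded to N10, which stands between them. In the product C7 bears two methyl groups, a hydroxy group and N10, all by single bonds. C6 is now a methylene group between N10 and a carboxylic acid group. Neither formal charge remains in the drawing, and a glycine skeleton has appeared, its nitrogen substituted by the carbon with the two methyl groups.

The second reaction starts from formimidic acid and acetic acid, both drawn without formal charges. In formimidic acid N8 bears a hydrogen and is joined by a double bond to C12, which carries a hydrogen and a hydroxy group. In acetic acid C11 carries a methyl group, a carbonyl oxygen and the hydroxy oxygen O13.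

C11-O13 breaks. N8-C11 forms and C12-O13 forms, and C12-N8 drops to a single bond. The acetyl group thus goes to N8 and the hydroxy group of the acid goes to C12, and these two receiving atoms are direct neighbours. In the product N8 carries the acetyl group and still has its hydrogen, which makes it an amide nitrogen. C12 bears its hydrogen, N8 and two hydroxy groups.

The drawings have a common shape. In each, a single bond of the incoming reactant is cut and its two fragments go to two atoms of the other reactant, with two bonds forming and one breaking. Much else differs. The first reaction begins with formal charges and the second reaction with none. The first reaction builds a new carbon-carbon bond, whereas the second reaction builds a new carbon-nitrogen bond and a new carbon-oxygen bond. The products bear different groups as well, a carboxylic acid in the one and an amide beside a carbon with two hydroxy groups in the other. In the methane addition, C9-H9 and C6-H9 are two of the three bonds that form or break. In the acetic acid addition, the three bonds that form or break, N8-C11, C12-O13 and C11-O13, all join heavy atoms. Read across the drawings, in the first reaction a hydrogen is among the atoms whose bonds form or break, in the second reaction none is; both start from two molecules and end as one; the two are paired because their electronic barriers lie within 5.0 kcal/mol, their heavy atoms within three, they share no molecule and are not of one class.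

Each barrier is counted from the separated molecules; all stand at ωB97M-V/def2-TZVP on geometries from B3LYP-D3(BJ)/def2-SVP in the gas phase. Zero-point and thermal terms come from a frequency calculation at B3LYP-D3(BJ)/def2-SVP, at 298.15 K. From electronic energy to free energy, the first reaction's barrier in kcal/mol reads 42.8 (electronic energy), 42.0 (zero-point energy added), 41.2 (enthalpy), 50.8 (free energy, harmonic, 1 atm), 49.0 (free energy, low modes after Grimme, 1 M). The barrier of the second reaction, kind by kind, in kcal/mol: 47.2 (electronic energy), 47.9 (with zero-point energy), 47.1 (enthalpy), 60.5 (free energy, harmonic, 1 atm), 58.5 (free energy, low modes after Grimme, 1 M). Moving the standard state from 1 atm to 1 M lowers both free-energy barriers by 1.9 kcal/mol at 298.15 K (RT ln 24.46): in each reaction two molecules become one saddle point. What is left of the last step once the standard state is set aside, +0.1 in the first reaction and -0.1 kcal/mol in the second, is the low modes' treatment after Grimme.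

The second reaction's barrier is the higher in both: by 4.4 kcal/mol in electronic energy and by 9.5 kcal/mol in free energy (low modes after Grimme, 1 M), a gap wider by 5.1 kcal/mol. Step by step, the first reaction's barrier less the second's changes by -1.5 with zero-point energy, by 0.0 on the way to enthalpy, by -3.8 on the way to free energy and by +0.2 kcal/mol in the last step; a plus raises the first reaction's barrier against the second's. Of the four steps the step to free energy moves the gap most; among pairs of this kind (a hydrogen at the changing bonds in one reaction alone; both from two molecules to one) chosen as this one is, computed alike, in which one step leads at all, it is that step in 42 of every 100. Going from enthalpy to free energy (harmonic, 1 atm) moves the second reaction's barrier by +13.4 and the first reaction's by +9.6 kcal/mol: the second reaction's step is the higher by 3.8 kcal/mol. The first reaction's step from enthalpy to free energy (harmonic, 1 atm), +9.6 kcal/mol, by its parts: +10.1 from translation, +2.7 from rotation, -3.2 kcal/mol from vibrations. Of the second reaction's step of +13.4 kcal/mol from enthalpy to free energy (harmonic, 1 atm), translation gives +10.6, rotation +5.3, the vibrations -2.5 kcal/mol. The gap between the two steps comes from the motion of whole molecules (translation and rotation), 3.1 kcal/mol, and, the same way, from the vibrations, 0.7 kcal/mol; in 82 of 100 pairs of this kind in which this step leads the larger of the two differences comes from the motion of whole molecules. As in 67 of 100 pairs of this kind, the reaction with a hydrogen among the atoms whose bonds form or break has the lower zero-point step; this share is counted over all pairs of the kind, and asks only which zero-point step is the lower.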